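How high is the barrier for this ring to move? Turn to the drawing: `[CH2:6]1[C@@H:8]([N:2]([C@H:5]([CH2:3][N:1]1c1ncnc2cc(OC)c(OC)cc12)[CH3:7])/C(=N\Cc1ccccc1)S)[CH3:4]`

You see a quinazoline with two methoxy groups on its benzene ring, and the carbon of its other ring holds N1 of a piperazine. No bond forms or breaks: this is a piperazine ring passing out of its chair. Follow the moving part around the ring: C3-C5-N2-C8-C6-N1, and N1 is bonded back to C3. The source of energies and geometries is OrbMol v2, a neural network potential. Now read the ring carbons that flank N2: C5 bears the methyl C7, and C8 bears the methyl C4. In the chair, C7 on C5 is axial and C4 on C8 is equatorial. N2 itself carries a carbon that holds a sulfur and an imine nitrogen, and that nitrogen leads on to a benzyl group.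

The forecaster looked at this drawing and reasoned through the motion. The methyl groups on C5 and C8 flank N2, and the forecaster took N2 to be held almost flat by the sulfur-bearing carbon attached to it, which pushed that substituent's arm against the equatorial C4 and left the axial C7 paying only with a contact across the ring. The forecaster judged that a twist-boat could turn both methyl groups away from the plane at N2, which relieved much of what penalised the chair, and the usual gap between these shapes seemed likely to shrink substantially. N1 also looked flattened by the electron-poor quinazoline, and with both nitrogens flattened the ring seemed to carry a smaller torsional cost, which ought to ease the passage somewhat. The aryl group was expected to stay roughly equatorial, and the methoxy groups and benzyl arm were counted as spectators. Eclipsing along the carbon-carbon bonds still had to be paid, and a methyl still had to pass the flattened substituent, so the forecaster placed the barrier a little beneath the usual figure.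

What did the calculation find? From the chair the ring passes to a twist-boat. Now take the energies. The scale is gas-phase electronic energy, from the first minimum. The path carries a 9.1 kcal/mol barrier. The path started from one starting conformer. How did the forecast do? For the barrier the guess stood at 9.0 kcal/mol, 0.1 kcal/mol too low. The same summit leaves you 5.0 kcal/mol for the reverse step. Where does the motion end? The end lies 4.1 kcal/mol above the start. And the forecast on that gap? On the end minus the start the forecaster named 3.0 kcal/mol, which is 1.1 kcal/mol too low. What do the nitrogens do along the way? At the top of the barrier the sum of the three bond angles at N1 comes to 359°; it is about 350° in the chair and about 355° in the twist-boat. In the chair the angle sum at N2 is about 345°, at the top of the barrier 346°, in the twist-boat about 355°. Now look behind these figures. The potential was built to copy ωB97M-V with def2-TZVPD. Does the axial methyl tell you which chair this is? A chair with an axial group need not be the lower of the ring's two chairs. Other ways out of this chair, and the other chair, were not computed.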